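The forecaster saw the drawn structures, the bonds that change, the level of theory, the medium and the question asked, and every number of the calculation stayed hidden from it. The reaction before it was `c1ccc([N+:3](=[CH2:2])[O-:5])cc1.C/[CH:4]=[CH:7]/C(F)(F)F>>C[C@H:4]1[CH2:2][N:3](c2ccccc2)[O:5][C@@H:7]1C(F)(F)F`. The step drawn here, read from left to right, is a 1,3-dipolar cycloaddition of a nitrone to an alkene. Partner A is `[CH2:2]=[N+:3]([O-:5])c1ccccc1`, which bears C2, N3 and O5, and partner B is `C/[CH:4]=[CH:7]/C(F)(F)F`, which bears C4 and C7.

The drawing can be read directly. In partner A, N3 carries the phenyl group and the formal positive charge, O5 carries the formal negative charge, and C2 is a methylene end. In partner B, C4 carries the methyl group and C7 carries the trifluoromethyl group. Two bonds form, C2-C4 and O5-C7. C2-N3 drops to a single bond, and C4-C7 drops to a single bond. In the product a five-membered ring holds C2, N3, O5, C7 and C4.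

From the structures alone, a forecast would have to address the height of the barrier, the lengths of the two new bonds at the transition state, and the place of that state along the path. The forecaster reasoned that the trifluoromethyl group would lower the empty orbital of partner B and make it a reasonable partner for the oxygen end. The forecaster thought that the methyl group on C4 would slightly raise the orbitals of partner B and partly cancel that activation. The forecaster guessed a height for the barrier above the complex of the two partners from that balance. The two new bonds were expected to form unevenly. The forecaster reasoned that C2-C4 should be the more advanced bond because C2 would be the more polarizable end. The oxygen lone pair was thought to be the more weakly binding terminus, and O5-C7 was expected to trail. The forecaster guessed a separate length for each of the two. The forecaster pictured both distances still beyond their final values and the reacting carbons already pyramidalizing. It concluded that the transition state should be central.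

Now the calculation. It locates a transition state with a single imaginary frequency of 356i cm-1, and the path runs in one stage. What stretches in that mode? Of the stretching of the two forming bonds in the imaginary mode, C2-C4 makes up 71%. The optimised structure has C2-C4 measuring 2.15 Å at the transition state. The forecast of 2.15 Å for C2-C4 is exactly the calculated value and counts as a hit. For the carbon-oxygen contact the geometry shows O5-C7 measuring 2.19 Å. The forecast of 2.35 Å for O5-C7 is 0.16 Å longer than the calculated value. The finished ring has C2-C4 measuring 1.55 Å at the product end of the path and O5-C7 measuring 1.43 Å.

How far have the bonds come at the saddle point? By bond order is meant the Wiberg bond order in the IAO basis, by charge the IAO charge, at B3LYP-D3(BJ)/def2-SVP. The two new contacts show a bond order of 0.40 for C2-C4 at the transition state and a bond order of 0.30 for O5-C7. Inside the two partners the same structure shows a bond order of 1.33 for C2-N3, a bond order of 1.50 for C4-C7 and a bond order of 1.23 for N3-O5. C2-C4 stands at 40% of its change in bond order, and O5-C7 stands at 30% of its change in bond order. The two forming bonds have made 35% of their change in bond order on average, with a synchronicity of 0.86 at the transition state. As to its place along the path, the blind forecast that the transition state would be central does not hold: the transition state is early.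

Charges on the reacting atoms come next. The methylene end runs from a charge of -0.26 e on C2 at the reactant end of the path to a charge of -0.18 e on C2 at the transition state. The oxygen end runs from a charge of -0.49 e on O5 at the reactant end of the path to a charge of -0.43 e on O5 at the transition state. In partner B the path runs from a charge of -0.10 e on C4 at the reactant end of the path to a charge of -0.13 e on C4 at the transition state. Its other carbon runs from a charge of -0.19 e on C7 at the reactant end of the path to a charge of -0.16 e on C7 at the transition state.

What remains is the energy. The setting, unless another is named: electronic energy, ωB97M-V/def2-TZVP//B3LYP-D3(BJ)/def2-SVP, the gas phase, with a barrier measured from the complex of the two partners. Between the frontier orbitals of the partners, the gap from the HOMO of partner B to the LUMO of partner A at B3LYP-D3(BJ)/def2-SVP, 6.3 eV, is larger than the gap from the HOMO of partner A to the LUMO of partner B at B3LYP-D3(BJ)/def2-SVP, 5.6 eV. Bringing partner A into its geometry at the transition state costs an electronic distortion energy of partner A of 10.8 kcal/mol at B3LYP-D3(BJ)/def2-SVP in the gas phase. Partner B contributes an electronic distortion energy of partner B of 9.5 kcal/mol at B3LYP-D3(BJ)/def2-SVP in the gas phase. Against this stands an electronic interaction energy of -17.9 kcal/mol between the two distorted partners at the transition state at B3LYP-D3(BJ)/def2-SVP in the gas phase. The step as a whole carries a reaction energy that comes to -34.4 kcal/mol between the minima at the two ends of the path, in electronic energy at ωB97M-V/def2-TZVP//B3LYP-D3(BJ)/def2-SVP in the gas phase. Counted from the separated molecules, the calculation gives a 2.5 kcal/mol barrier above the separated molecules, in electronic energy at B3LYP-D3(BJ)/def2-SVP in the gas phase. How high is the climb from the complex? It comes out as a 13.0 kcal/mol barrier above the complex of the two partners, in electronic energy at ωB97M-V/def2-TZVP//B3LYP-D3(BJ)/def2-SVP in the gas phase. The blind forecast of 18.0 kcal/mol for the barrier in electronic energy above the complex of the two partners at ωB97M-V/def2-TZVP//B3LYP-D3(BJ)/def2-SVP in the gas phase lies 5.0 kcal/mol over the calculated value.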